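Look at what sits on the reacting atoms in `COC(=O)[C:8]#[N+:3][N-:6]C.C/[CH:9]=[CH:1]\OC(F)(F)F>>COC(=O)[C:8]1=[N:3][N:6](C)[C@H:9](C)[C@@H:1]1OC(F)(F)F`. On the left, C8 carries the ester group and N6 carries a methyl group, with N3 between them; N3 has the formal plus charge and N6 the formal minus charge. On the alkene, C1 carries the trifluoromethoxy group through its oxygen and C9 carries a methyl group, and these two substituents are drawn cis. As drawn, from left to right, this step is a 1,3-dipolar cycloaddition of a nitrile imine to an alkene. Two bonds form, C8-C1 and N6-C9, so a ring of five atoms closes. C1-C9 drops to a single bond, and the product shows a double bond between C8 and N3.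

The forecaster reasoned that the ester should make C8 the more electrophilic end of the dipole. It expected C8 to prefer the more nucleophilic alkene carbon remote from oxygen, and that would be C9. The forecaster judged the drawn pairing of C8 with C1 to be the less natural orientation. The forecaster thought the trifluoromethoxy group a weak donor, so it expected a small penalty for that mismatch. A substituent at each alkene end should add a further cost as the dipole approached. Overall one would expect a barrier somewhat above that of a simple terminal alkene with this dipole. The forecaster reasoned that trading the alkene pi bond and the formal triple bond for two sigma bonds and an ester-conjugated double bond should be strongly exothermic. It expected the cis alkene to release a little extra relief.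

Unless something else is named, an energy here is an electronic energy at ωB97M-V/def2-TZVP on geometries from B3LYP-D3(BJ)/def2-SVP in the gas phase and a barrier is counted from the separated molecules. The calculation finds a 9.1 kcal/mol barrier in electronic energy above the separated molecules at ωB97M-V/def2-TZVP//B3LYP-D3(BJ)/def2-SVP in the gas phase. The blind forecast of 15.0 kcal/mol for the barrier in electronic energy above the separated molecules at ωB97M-V/def2-TZVP//B3LYP-D3(BJ)/def2-SVP in the gas phase proved 5.9 kcal/mol too high.

A second starting point is the complex that the two partners form on meeting. From there the climb comes out as a 15.0 kcal/mol barrier in electronic energy above the complex of the two partners at ωB97M-V/def2-TZVP//B3LYP-D3(BJ)/def2-SVP in the gas phase.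

Now keep the structures and change the method. The barrier in electronic energy above the separated molecules in the gas phase, always with the saddle point and the minima on both sides as optimised at B3LYP-D3(BJ)/def2-SVP, comes to 3.5 kcal/mol at B3LYP-D3(BJ)/def2-SVP, 6.9 kcal/mol at ωB97X-D/def2-SVP, 11.1 kcal/mol at ωB97X-D/def2-TZVP and 9.1 kcal/mol at ωB97M-V/def2-TZVP. Two of those steps can also be written as shifts. Set against B3LYP-D3(BJ)/def2-SVP, ωB97X-D/def2-SVP//B3LYP-D3(BJ)/def2-SVP raises the barrier, counted from the separated molecules, by 3.4 kcal/mol; both barriers are in electronic energy in the gas phase. Set against B3LYP-D3(BJ)/def2-SVP, ωB97X-D/def2-TZVP//B3LYP-D3(BJ)/def2-SVP raises the barrier, counted from the separated molecules, by 7.6 kcal/mol; both barriers are in electronic energy in the gas phase.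

Where does the step lead? The path ends with a -58.8 kcal/mol reaction energy in electronic energy between the minima at the two ends of the path at B3LYP-D3(BJ)/def2-SVP in the gas phase. The same path shows a -65.0 kcal/mol reaction energy in electronic energy between the minima at the two ends of the path at ωB97M-V/def2-TZVP//B3LYP-D3(BJ)/def2-SVP in the gas phase. The separate molecules give a -70.9 kcal/mol reaction energy in electronic energy between the separate, relaxed molecules of the two sides at ωB97M-V/def2-TZVP//B3LYP-D3(BJ)/def2-SVP in the gas phase. The blind forecast of -45.0 kcal/mol for the reaction energy in electronic energy between the separate, relaxed molecules of the two sides at ωB97M-V/def2-TZVP//B3LYP-D3(BJ)/def2-SVP in the gas phase proved 25.9 kcal/mol too high.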